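The two reactants, `C[C:6](C)=[C:1](N)[CH2:2][CH:7]=O` and `C[C:6](C)=[C:1](C)[CH2:2][CH:7]=O`, share one skeleton: a tetrasubstituted alkene C1-C6 whose C6 end carries two methyl groups, while C1 is joined to the methylene carbon C2, which in turn bears the formyl carbon C7. The labelled reaction of the amino member is `C[C:6](C)=[C:1](N)[CH2:2][CH:7]=O>>C[C:6]1(C)[C:1](N)([CH:7]=O)[CH2:2]1`. C2-C6 forms and closes a cyclopropane, C1-C7 forms, and C2-C7 breaks, so the formyl group moves from C2 to C1. The reacting atoms form a ring of four atoms at the transition state. The one change sits on C1, an atom that receives a new bond: an amino group in one member, a methyl group in the other.

The forecaster reasoned that C1 would become short of electrons as C6 commits the alkene electrons to C2. It thought that the formyl group would travel with its bonding pair toward this centre. The lone pair of the amino group was expected to support a partial positive charge on C1, whereas the methyl group was expected to give only weak help. The forecaster argued that the same conjugation would also stabilise the enamine reactant, but it judged that the demand at the transition state would outweigh this. The amino member would then have the lower barrier by a clear margin.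

As to the convention, barriers are counted from the minimum at the reactant end of the path; unless something else is named they are given in electronic energy, in the gas phase, at ωB97M-V/def2-TZVP//B3LYP-D3(BJ)/def2-SVP. On the order of the two members, the blind forecast that the amino member would have the lower barrier holds: the barrier in electronic energy above the minimum at the reactant end of the path at ωB97M-V/def2-TZVP//B3LYP-D3(BJ)/def2-SVP in the gas phase for the amino member, 66.7 kcal/mol, is lower than that for the methyl member, 72.8 kcal/mol. For the size of the difference, the blind forecast of 7.0 kcal/mol for the gap by which the amino member would lie below the other, both barriers taken in electronic energy above the minimum at the reactant end of the path at ωB97M-V/def2-TZVP//B3LYP-D3(BJ)/def2-SVP in the gas phase, came out 0.9 kcal/mol too large, which counts as a hit. In the calculation, the barrier in electronic energy above the minimum at the reactant end of the path at ωB97M-V/def2-TZVP//B3LYP-D3(BJ)/def2-SVP in the gas phase of the amino member lies 6.1 kcal/mol below that of the methyl member.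

The group stands on C1. The bond to ask about next is C1-C7, and here C1-C7 at the transition state of the amino member, 1.69 Å, is longer than that bond at the transition state of the methyl member, 1.63 Å. For the bond that gives up the formyl group, C2-C7 at the transition state of the methyl member, 1.57 Å, is longer than that bond at the transition state of the amino member, 1.52 Å. In what comes next, by bond order is meant the Wiberg bond order in the IAO basis, by charge the IAO charge, at B3LYP-D3(BJ)/def2-SVP. Within the amino member, C1-C7 is further along than C2-C6 at the transition state of the amino member, and at the transition state of the amino member, C2-C6 is further along than C2-C7. Within the methyl member, at the transition state of the methyl member, C2-C6 is less advanced than C1-C7, and C2-C6 is further along than C2-C7 at the transition state of the methyl member. Along the path, the transition state of the amino member is early, while the transition state of the methyl member is central. Turning to the alkene carbons, the charge on C1 at the transition state of the methyl member, -0.02 e, is more negative than that at the transition state of the amino member, 0.09 e, and the charge on C6 at the transition state of the amino member, 0.08 e, is more negative than that at the transition state of the methyl member, 0.16 e. Elsewhere, the two members are about the same in the charge on C2 and the charge on C7, all at the transition state. At the end of the step, the reaction energy in electronic energy between the minima at the two ends of the path at ωB97M-V/def2-TZVP//B3LYP-D3(BJ)/def2-SVP in the gas phase for the methyl member, 1.6 kcal/mol, is lower than that for the amino member, 4.6 kcal/mol. There remains the ring-closing bond: C2-C6 at the transition state of the amino member, 2.17 Å, is longer than that bond at the transition state of the methyl member, 2.10 Å. Which C2-C6 distance goes with which barrier in this pair? In this pair the lower barrier in electronic energy above the minimum at the reactant end of the path at ωB97M-V/def2-TZVP//B3LYP-D3(BJ)/def2-SVP in the gas phase goes with the longer C2-C6 distance at the transition state.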